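How long do the two bonds to sulfur in the ring drawn below become at the transition state, and how high does that point lie? The step is drawn as `C[C:8]1=[CH:7][CH2:3][S:6](=O)(=O)[CH2:4][CH:10]=[C:1]1C1OCCO1>>C/[C:8]([CH:7]=[CH2:3])=[C:1](\C1OCCO1)[CH:10]=[CH2:4].O=[S:6]=O`. As drawn, from left to right, this step is a cheletropic loss of sulfur dioxide from a 2,7-dihydrothiepine 1,1-dioxide to a hexa-1,3,5-triene whose middle double bond is cis along the chain. In the triene that forms, the chain runs cis through the middle double bond, so the two other groups on that bond, one of them a methyl group, stand cis to each other; whether the bond is labelled E or Z depends only on the priority ranks of its groups.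

The ring of the reactant has seven members: S6, C3, C7, C8, C1, C10 and C4. S6 carries two oxygen atoms and is bonded to the two methylene carbons, C3 and C4. C8 bears a methyl group, and C1 bears a dioxolane ring. Two bonds break, C3-S6 and C4-S6. C7-C8 and C1-C10 each drop to a single bond, while C3-C7, C8-C1 and C10-C4 each rise to a double bond. How far has each of these bonds come at the transition state, and which way does charge move between sulfur and the methylene carbons?

In the reactant, the optimised structure has C3-S6 at 1.84 Å at the reactant end of the path and C4-S6 at 1.85 Å. The saddle point shows lengths of 2.51 Å for C3-S6 and 2.30 Å for C4-S6 at the transition state. For the progress of these bonds, by bond order is meant the Wiberg bond order in the IAO basis, by charge the IAO charge, at B3LYP-D3(BJ)/def2-SVP. The calculation finds a C3-S6 bond order of 0.19 at the transition state and a C4-S6 bond order of 0.30. Put as progress, C3-S6 has made 74% of its change in bond order, and C4-S6 has made 61% of its change in bond order. The carbon chain at this point has a C3-C7 bond order of 1.60, a C8-C1 bond order of 1.45 and a C10-C4 bond order of 1.48. The two bonds drawn double in the ring show a C7-C8 bond order of 1.28 and a C1-C10 bond order of 1.32.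

What about the charges? Sulfur appears as S6 with a charge of 1.91 e at the reactant end of the path and S6 with a charge of 1.46 e at the transition state. One methylene end shows C3 with a charge of -0.44 e at the reactant end of the path and C3 with a charge of -0.30 e at the transition state. The other shows C4 with a charge of -0.44 e at the reactant end of the path and C4 with a charge of -0.34 e at the transition state.

Where does this saddle point lie between the two ends? The transition state is late, and the path has a single stage. The structure has a single imaginary frequency of 241i cm-1, and of the stretching of the two breaking bonds in the imaginary mode, C4-S6 makes up 64%.

That leaves the energies. Here, read every energy as free energy (low modes after Grimme, 1 atm) at PBE0-D3(BJ)/def2-TZVP on geometries from B3LYP-D3(BJ)/def2-SVP in the gas phase unless the sentence names something else, and every barrier as measured from the reactant at its lowest located minimum. The climb to the transition state is, in the calculation, a barrier in free energy (low modes after Grimme, 1 atm) above the reactant at its lowest located minimum at PBE0-D3(BJ)/def2-TZVP//B3LYP-D3(BJ)/def2-SVP in the gas phase that comes to 33.9 kcal/mol. Where does the step end? The computed result for the separated products is a reaction energy of 16.4 kcal/mol in free energy (low modes after Grimme, 1 atm) between the separate, relaxed molecules of the two sides at PBE0-D3(BJ)/def2-TZVP//B3LYP-D3(BJ)/def2-SVP in the gas phase. For steps of this kind the more reliable ωB97M-V/def2-TZVP puts the reaction energy about 7 kcal/mol lower than PBE0-D3(BJ)/def2-TZVP does, which would make it about +9 kcal/mol in free energy for this step.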